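The forecaster could see the drawn structures, the list of bonds that change, and the method to be applied; no energy, no length and no bond order was in view. The reactant `[H]/N=[C:6]1\C[NH:4][CH2:7][N:3]1O` is a ring of five atoms. C6 carries an exocyclic imine group and is bonded to N3, which carries a hydroxyl group. C7 is a methylene unit that links N3 to N4, and one further methylene carbon links N4 back to C6. The products are `O[N:3]=[CH2:7]` and `[H]/N=[C:6]1\C[NH:4]1`. To reach them, N3-C6 breaks, C7-N4 breaks, and N4-C6 forms, which leaves N4, C6 and the unlabelled methylene carbon as a ring of three atoms. C7-N3 rises to a double bond in the fragment that departs with the hydroxyl group. The reacting atoms N3, C6, N4 and C7 make up a ring of four atoms at the saddle point.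

The forecaster reasoned that the hydroxyl group would make N3 a good leaving partner from C6. It reasoned that the lone pair on N3 could pair up with C7 as N4 departs, so that the cleavage at C6 and the making of the double bond should reinforce each other. The forecaster thought that the imine group would render C6 able to accept the lone pair of N4. The forecaster judged that the small ring with its exocyclic double bond would be costly, and that the step should therefore be strongly endothermic. The forecaster inferred that the transition state would lie near the product side, with N3-C6 expected to be stretched a good way and N4-C6 expected to be largely made but still clearly longer than a finished bond. The forecaster concluded that the barrier should be high.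

The geometry is taken up bond by bond. For the bond that closes the small ring, the optimised saddle point has N4-C6 measuring 1.51 Å at the transition state, and the same bond ends as N4-C6 measuring 1.35 Å at the product end of the path. The blind forecast of 1.95 Å for N4-C6 at the transition state is 0.44 Å longer than the calculated value. The bond from C6 to the hydroxyl-bearing nitrogen starts with N3-C6 measuring 1.36 Å at the reactant end of the path, and the calculation finds N3-C6 measuring 2.00 Å at the transition state. On this distance, the forecast of 2.15 Å for N3-C6 is 0.15 Å longer than the calculated value and counts as a hit. The remaining breaking bond goes from C7-N4 measuring 1.47 Å at the reactant end of the path to C7-N4 measuring 1.79 Å at the transition state. The stationary point has a single imaginary frequency of 631i cm-1, and of the stretching of the three forming and breaking bonds in the imaginary mode, C7-N4 makes up 75%.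

The next question is how far each bond has changed. As to definitions, the bond orders are of Wiberg's kind, in the IAO basis and the charges are IAO charges, at B3LYP-D3(BJ)/def2-SVP. In these terms N4-C6 stands at 71% of its change in bond order at the transition state, and N3-C6 stands at 70% of its change in bond order. For the methylene-nitrogen bond, C7-N4 stands at 45% of its change in bond order, and along the path C7-N4 lags behind N4-C6. The bond that becomes the double bond of the small fragment shows a bond order of 1.30 for C7-N3 at the transition state. Over the set, the three forming and breaking bonds have made 62% of their change in bond order on average. Regarding the place of the saddle point on the path, the blind forecast that the transition state would be late holds: the transition state is late.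

Energies remain, and energies are given in electronic energy at ωB97M-V/def2-TZVP//B3LYP-D3(BJ)/def2-SVP in the gas phase, unless something else is named, and a barrier is counted from the minimum at the reactant end of the path. Between the two ends, the computed result is a 37.6 kcal/mol reaction energy in electronic energy between the minima at the two ends of the path at ωB97M-V/def2-TZVP//B3LYP-D3(BJ)/def2-SVP in the gas phase. The climb to the four-atom saddle point comes out as a barrier of 91.3 kcal/mol in electronic energy above the minimum at the reactant end of the path at ωB97M-V/def2-TZVP//B3LYP-D3(BJ)/def2-SVP in the gas phase. The blind forecast of 48.0 kcal/mol for the barrier in electronic energy above the minimum at the reactant end of the path at ωB97M-V/def2-TZVP//B3LYP-D3(BJ)/def2-SVP in the gas phase lies 43.3 kcal/mol under the calculated value.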